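`COC(OC)[C@@H:9]([C:4](C)=[O:5])[SiH:3](C)C`

On C9 of `COC(OC)[C@@H:9]([C:4](C)=[O:5])[SiH:3](C)C` sit four different substituents: a dimethylsilyl group bound through Si3, an acetyl group bound through its carbonyl carbon C4, a dimethoxymethyl group and one hydrogen. The product of the step as drawn is `COC(OC)/[CH:9]=[C:4](/C)[O:5][SiH:3](C)C`. As drawn, from left to right, this step is a 1,3-shift of a silyl group from carbon to oxygen. The two structures are isomers, both neutral open chains with no formal charge on any atom. In the reactant, Si3 bears C9, two methyl groups and one hydrogen, while C4 bears C9, a methyl group and a double bond to O5. C9 is a stereocentre, and O5 has C4 as its sole neighbour. Si3 and O5 are therefore joined through a chain of two carbons, C9 and C4, with C9 bound to silicon and C4 bound to oxygen. Four bonds change among these four atoms. The Si3-O5 bond forms and the Si3-C9 bond breaks. C9-C4 rises to a double bond, and C4-O5 drops to a single bond. The two methoxy groups, the acetal carbon that carries them, the methyl group on C4, and the methyl groups and hydrogen on Si3 stand outside this set of changes. New in the product are the silicon-oxygen bond and the carbon-carbon double bond, which is drawn with the Z geometry: the dimethoxymethyl group on C9 and O5 on C4 stand on the same side. O5 now links C4 to Si3, and C9, now a doubly bonded carbon with one hydrogen, has lost its stereocentre. The geometries come from B3LYP-D3(BJ)/def2-SVP; the barriers, electronic energies in the gas phase, count from the reactant at its lowest located minimum. Between B3LYP-D3(BJ)/def2-SVP and ωB97M-V/def2-TZVP this step's barrier moves by -3.1 kcal/mol: from 34.7 kcal/mol to 31.6 kcal/mol. In its class, 118 steps computed alike, the same change comes to -3.5 kcal/mol in the median and to between -4.1 kcal/mol and -2.7 kcal/mol in eight of ten: this step lies inside that span. For a next step of this class computed alike: add the class's median to the barrier at B3LYP-D3(BJ)/def2-SVP and allow for 0.8 kcal/mol: in eight of ten or more of these steps the sum lay that near the barrier at ωB97M-V/def2-TZVP. For this step the sum is 31.2 kcal/mol and the barrier at ωB97M-V/def2-TZVP 31.6 kcal/mol: 0.4 kcal/mol apart, within the allowance; without the median added the miss is 3.1 kcal/mol; this step is one of the 118 steps counted.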